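The question is what barrier the step `C[N-:7][N+:9]#[C:6]C(F)(F)F.N#C[C:5]#[C:4]C#N>>C[n:7]1[n:9][c:6](C(F)(F)F)[c:5](C#N)[c:4]1C#N` has in each of two calculations on one set of geometries, where this step stands among its class, and what is to be allowed for on a next step of the class.

In `C[N-:7][N+:9]#[C:6]C(F)(F)F` a methyl group sits on N7 and a trifluoromethyl group on C6, while N9, between them, bears no group. In `N#C[C:5]#[C:4]C#N` one cyano group sits on C5 and another on C4. As drawn, from left to right, this step is a 1,3-dipolar cycloaddition of a nitrile imine to an alkyne.

The nitrile imine brings three reacting atoms, N7, N9 and C6, in an open chain. As drawn, N7 carries a formal negative charge and N9 a formal positive charge; N9 is joined to N7 by a single bond and to C6 by a triple bond. The alkyne brings two reacting atoms, C5 and C4, joined by a triple bond. Its two ends are alike as drawn, so either pairing of its carbons with C6 and N7 leads to the same drawn product.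

Two bonds form: C6-C5 joins the carbon end of the nitrile imine to one alkyne carbon, and N7-C4 joins its nitrogen end to the other. In a drawing of the ring with localised bonds, C5-C4 drops to a double bond and C6-N9 drops to a double bond. The product `C[n:7]1[n:9][c:6](C(F)(F)F)[c:5](C#N)[c:4]1C#N` has a new ring of five atoms, in which the formal charges are gone, the trifluoromethyl group on C6 stands next to the cyano group on C5, and the methyl group on N7 stands next to the cyano group on C4.

Both barriers are electronic energies in the gas phase, counted from the complex of the two partners, on geometries from B3LYP-D3(BJ)/def2-SVP. At B3LYP-D3(BJ)/def2-SVP the saddle point lies 0.4 kcal/mol below the separated molecules and above the complex to which they first bind, 6.5 kcal/mol below them: the barriers here count from that complex. The depth of the complex is no sharp number here: in a double-zeta basis close partners borrow each other's basis functions, and that lowers both the complex and the transition state by a few kcal/mol against the separated molecules. The barrier of this step: 6.1 kcal/mol at B3LYP-D3(BJ)/def2-SVP; 7.1 kcal/mol at B3LYP-D3(BJ)/def2-TZVP; the move, +1.0 kcal/mol. For that change the class's median is +0.8 kcal/mol over 153 steps computed alike; eight of ten lie between 0.0 kcal/mol and +1.3 kcal/mol; this step lies inside that span. The barrier at B3LYP-D3(BJ)/def2-SVP with the class's median added came within 0.8 kcal/mol of the barrier at B3LYP-D3(BJ)/def2-TZVP in eight of ten or more of these steps: allow for as much on a next step of the class. For this step too the sum came within the allowance: 6.9 kcal/mol, 0.2 kcal/mol from its barrier at B3LYP-D3(BJ)/def2-TZVP; with nothing added the two barriers lie 1.0 kcal/mol apart; this step is one of the 153 steps counted.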